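The reaction as drawn is `COc1ccc([CH:5]=[N+:9]=[N-:8])cc1.FC(F)(F)[C:2]#[CH:3]>>COc1ccc([C@@H:5]2[N:9]=[N:8][C:2](C(F)(F)F)=[CH:3]2)cc1`. As drawn, from left to right, this step is a 1,3-dipolar cycloaddition of a diazo compound to an alkyne. On the left, the diazo carbon C5 carries one hydrogen and a benzene ring. That ring bears a methoxy group on the ring carbon opposite the one attached to C5, so the methoxy group stands outside the set of reacting atoms. C5 is double-bonded to N9, which holds the formal positive charge, and N9 is double-bonded to the terminal N8, which holds the formal negative charge. In the alkyne, C2 and C3 share a triple bond. C2 carries the trifluoromethyl group directly, and C3 carries one hydrogen.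

Two bonds form. C5-C3 joins the diazo carbon to the hydrogen-bearing alkyne carbon, and N8-C2 joins the terminal nitrogen to the carbon that bears the trifluoromethyl group. C5-N9 drops to a single bond, and C3-C2 drops to a double bond. N9-N8 is drawn as a double bond on both sides of the arrow. At the saddle point, the reacting atoms C5, N9, N8, C2 and C3 form a ring of five atoms.

The product contains a new five-membered ring with two adjacent nitrogens and carries no formal charges. C5 is now a saturated ring carbon and a stereocentre, bearing its hydrogen and the methoxy-substituted benzene ring. C3 bears its hydrogen, and C2 bears the trifluoromethyl group.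

On geometries from B3LYP-D3(BJ)/def2-SVP throughout: electronic energies in the gas phase, with barriers from the separated molecules. 13.5 kcal/mol at B3LYP/def2-SVP, 7.3 kcal/mol at B3LYP-D3(BJ)/def2-SVP: this step's barrier moves by -6.2 kcal/mol between the two. Its class, 226 steps computed alike, has a median of -7.9 kcal/mol for that change, with eight of ten from -9.7 kcal/mol to -6.2 kcal/mol: this step lies at the upper edge of that span. Add the class's median to a barrier at B3LYP/def2-SVP: in eight of ten or more of these steps the sum lay within 1.8 kcal/mol of the barrier at B3LYP-D3(BJ)/def2-SVP; on a next step of the class allow for as much. For this step the sum is 5.6 kcal/mol and the barrier at B3LYP-D3(BJ)/def2-SVP 7.3 kcal/mol: 1.7 kcal/mol apart, within the allowance; with nothing added the two barriers lie 6.2 kcal/mol apart; this step is itself among the 226 steps counted.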